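A: We stand at the reactant end, with every bond still as drawn on the left of the arrow: `CC(C)[S@:8]([CH2:4][CH:7]=[CH2:5])=[N:1]C(=O)c1ccco1>>CC(C)[S:8][N:1](C(=O)c1ccco1)[CH2:5][CH:7]=[CH2:4]`. S8 carries the isopropyl group, the allyl chain through C4, and a double bond to N1. N1 carries the carbonyl group with the furan ring. The chain runs from S8 through C4 and C7 to C5, and the double bond of the chain lies between C7 and C5. As drawn, from left to right, this step is a [2,3] rearrangement of an allyl sulfilimine to an N-allyl sulfenamide.

B: And on the right of the arrow?

A: There N1 carries three groups: S8, the carbonyl carbon and C5. S8 keeps the isopropyl group and loses C4. The chain now hangs from N1 by its other terminus, C5, and its double bond lies between C7 and C4.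

B: Then which bonds change?

A: C5-N1 forms and C4-S8 breaks. C5-C7 and S8-N1 drop to single bonds, and C7-C4 rises to a double bond. The furan ring and the isopropyl group stand alike on both sides.

B: Two things stay open, the place of the transition state and the timing of C5-N1 and C4-S8. Where does the transition state lie?

A: The transition state lies at 52% of the stretch of the path in which the bonds change. What follows is electronic energy at B3LYP-D3(BJ)/def2-SVP in the gas phase, with each barrier counted from the minimum at the reactant end of the path, wherever nothing else is named. The bond orders are of Wiberg's kind, in the IAO basis. Look at C5-N1 and C4-S8 in the middle of the stretch. 50% of the way along the stretch of the path in which the bonds change, the electronic energy at B3LYP-D3(BJ)/def2-SVP in the gas phase lies 9.4 kcal/mol above the minimum at the reactant end of the path; C5-N1 measures 2.31 Å (bond order 0.26), C4-S8 measures 2.46 Å (0.37).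

B: How high is the barrier?

A: The path has a barrier that comes to 9.5 kcal/mol above the minimum at the reactant end of the path, in electronic energy at B3LYP-D3(BJ)/def2-SVP in the gas phase. Beside it stands a barrier that comes to 20.8 kcal/mol above the minimum at the reactant end of the path, in electronic energy at ωB97M-V/def2-TZVP//B3LYP-D3(BJ)/def2-SVP in the gas phase.

B: Do C5-N1 and C4-S8 change together or one after the other?

A: Along the path C5-N1 lags behind C4-S8. C4-S8 has made half of its change by 45% of the stretch of the path in which the bonds change, and C5-N1 has made half of its change by 67% of that stretch.

B: How far have these two bonds changed at the transition state?

A: At the transition state the two forming and breaking bonds stand, on average, at 43% of their change in bond order; under 40% counts as early and over 60% as late, so it is central; the per cent of the stretch measures something else, the place on the way.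

B: Take the same two bonds towards the end of the stretch.

A: 97% of the way along the stretch of the path in which the bonds change, the electronic energy at B3LYP-D3(BJ)/def2-SVP in the gas phase lies 7.9 kcal/mol below the minimum at the reactant end of the path; C5-N1 measures 1.53 Å (bond order 0.91), C4-S8 measures 2.84 Å (0.05). The path goes on beyond the point at 97% of that stretch: the energy there is still 16.5 kcal/mol above the minimum at the product end of the path. The calculation finds a reaction energy of -24.4 kcal/mol between the minima at the two ends of the path, in electronic energy at B3LYP-D3(BJ)/def2-SVP in the gas phase. A basis as small as def2-SVP describes oxidised sulfur poorly. On the same geometries the more reliable ωB97M-V/def2-TZVP gives this step a reaction energy of -16.2 kcal/mol.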